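`CO[C:9](=[O:5])[N:4](C)[Si:2](C)(C)C`

A: On N4 sit a methyl group and a trimethylsilyl group with Si2 at its centre, and N4 is also joined to C9. C9 carries a methoxy group and the carbonyl oxygen O5. The step as drawn is `CO[C:9](=[O:5])[N:4](C)[Si:2](C)(C)C>>CO/[C:9]([O:5][Si:2](C)(C)C)=[N:4]\C`.

B: As drawn, from left to right, this step is a 1,3-shift of a silyl group from nitrogen to oxygen.

A: Si2-O5 forms and Si2-N4 breaks. N4-C9 rises to a double bond and C9-O5 drops to a single bond.

B: What should one expect from these structures alone?

A: Silicon should readily expand its coordination. The forecaster pictured Si2 bound to N4 and O5 at once in a ring. It reasoned that Si2-O5 would grow first and that Si2-N4 would let go only then.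

B: And the height of the barrier, the place of the saddle point, the shape of the path?

A: The forecaster judged the barrier from an intramolecular migration with a silicon relay between two heteroatoms. The forecaster expected a central transition state since the product should be of comparable stability to the reactant. The path should run in a single concerted stage with Si2 bridging both atoms at the saddle point.

B: Then to the calculation. Unless something else is named, an energy here is an electronic energy at B3LYP-D3(BJ)/def2-SVP in the gas phase, and a barrier is counted from the minimum at the reactant end of the path.

A: Bond orders are Wiberg bond orders in the IAO basis.

B: Take Si2 between N4 and O5. Where does the transition state lie?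

A: The transition state comes at 46% of the stretch of the path in which the bonds change.

B: And Si2-O5 and Si2-N4 there?

A: At 46% of the stretch of the path in which the bonds change the electronic energy at B3LYP-D3(BJ)/def2-SVP in the gas phase is 24.0 kcal/mol above the minimum at the reactant end of the path, with Si2-O5 at 1.99 Å (bond order 0.40), Si2-N4 at 2.06 Å (0.43).

B: How high is that saddle point?

A: The calculation gives a barrier in electronic energy above the minimum at the reactant end of the path at B3LYP-D3(BJ)/def2-SVP in the gas phase that comes to 24.0 kcal/mol. Beside it stands a barrier in electronic energy above the minimum at the reactant end of the path at ωB97M-V/def2-TZVP//B3LYP-D3(BJ)/def2-SVP in the gas phase that comes to 21.9 kcal/mol.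

B: On the height, the blind forecast of 22.0 kcal/mol for the barrier in electronic energy above the minimum at the reactant end of the path at B3LYP-D3(BJ)/def2-SVP in the gas phase lies 2.0 kcal/mol under the calculated value and counts as a hit. For the place of the saddle point, the blind forecast that the transition state would be central holds: judged by how far the bond changes have come, the transition state is central.

A: Do Si2-O5 and Si2-N4 change together or one after the other?

B: Si2-O5 is half changed at 41% of the stretch of the path in which the bonds change. Si2-N4 is half changed at 50% of that stretch. The blind forecast that Si2-O5 would change before Si2-N4 along the path has the numbers leaning in its favour: they put Si2-O5 ahead, though not by enough on every measure for a firm call.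

A: And the shape of the path?

B: The forecast that the path would run in one stage does not hold: the path runs in two stages through a single transition state, with no minimum between them.

A: What of Si2-N4 past the saddle point?

B: At 98% of the stretch of the path in which the bonds change the electronic energy at B3LYP-D3(BJ)/def2-SVP in the gas phase is 14.5 kcal/mol above the minimum at the reactant end of the path, with Si2-O5 at 1.76 Å (bond order 0.65), Si2-N4 at 2.66 Å (0.08). At 98% of that stretch the path is not yet at its end: the energy there lies 3.0 kcal/mol above the minimum at the product end of the path. The step has a reaction energy in electronic energy between the minima at the two ends of the path at B3LYP-D3(BJ)/def2-SVP in the gas phase that comes to 11.5 kcal/mol. At this level the product lies further above the reactant than the forecaster's guess of comparable stability implied.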